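`CN(C)/[CH:8]=[CH:5]/[CH:3]=[CH2:2].C/[CH:9]=[CH:6]\[N+](=O)[O-]`

C2-C6 and C8-C9 are the two bonds I have to make in `CN(C)/[CH:8]=[CH:5]/[CH:3]=[CH2:2].C/[CH:9]=[CH:6]\[N+](=O)[O-]>>CN(C)[C@H:8]1[CH:5]=[CH:3][CH2:2][C@H:6]([N+](=O)[O-])[C@@H:9]1C`. I look for a bond to break outright and find none. C5-C8 drops to a single bond. C2-C3 drops to a single bond. C6-C9 drops to a single bond. C3-C5 rises to a double bond. I read the chain C2, C3, C5, C8 in one molecule and the pair C6, C9 in the other. C2 joins C6 and C8 joins C9, so a ring of six carbons closes. Now I place the groups. The dimethylamino group stays on C8, the methyl group on C9 and the nitro group on C6. The transition state I am following is the exo one, with the nitro group as the reference. The step drawn here, read from left to right, is a Diels-Alder reaction.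

How high is the climb to that saddle point? From which starting point do I count it? How far does the number move when I keep the geometries and change the level? And where does the step end up?

I fix the convention before any energy: unless the sentence names something else, read every energy as electronic energy at ωB97M-V/def2-TZVP on geometries from B3LYP-D3(BJ)/def2-SVP in the gas phase and every barrier as measured from the separated molecules. On that footing the step carries a barrier of 20.1 kcal/mol above the separated molecules, in electronic energy at ωB97M-V/def2-TZVP//B3LYP-D3(BJ)/def2-SVP in the gas phase.

Now the starting point. The two molecules can also sit together in a complex, and that complex is a zero of its own. From there the saddle point carries a barrier of 24.8 kcal/mol above the complex of the two partners, in electronic energy at ωB97M-V/def2-TZVP//B3LYP-D3(BJ)/def2-SVP in the gas phase. I want the gap between the two zeros at the level of the geometries as well. Counted from the complex of the two partners the barrier in electronic energy at B3LYP-D3(BJ)/def2-SVP in the gas phase is 7.8 kcal/mol higher than counted from the separated molecules. Keep basis-set superposition in mind: with a double-zeta basis, partners that sit close use each other's basis functions, so the complex and the saddle point both come out a few kcal/mol too low relative to the separated molecules. I keep both zeros in view and move on.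

Next I hold the geometries fixed and change only the energy calculation. Side by side, the barrier in electronic energy above the separated molecules in the gas phase, always with the saddle point and the minima on both sides as optimised at B3LYP-D3(BJ)/def2-SVP, comes to 12.9 kcal/mol at B3LYP-D3(BJ)/def2-SVP, 16.8 kcal/mol at M06-2X/6-311+G(d,p), 19.3 kcal/mol at M06-2X/def2-TZVP, 19.1 kcal/mol at ωB97X-D/6-311+G(d,p) and 20.1 kcal/mol at ωB97M-V/def2-TZVP. I take the shifts one at a time. To begin with, from B3LYP-D3(BJ)/def2-SVP to M06-2X/6-311+G(d,p)//B3LYP-D3(BJ)/def2-SVP the barrier, counted from the separated molecules, rises by 3.9 kcal/mol; both barriers are in electronic energy in the gas phase. Next, from B3LYP-D3(BJ)/def2-SVP to M06-2X/def2-TZVP//B3LYP-D3(BJ)/def2-SVP the barrier, counted from the separated molecules, rises by 6.4 kcal/mol; both barriers are in electronic energy in the gas phase. Then, from B3LYP-D3(BJ)/def2-SVP to ωB97X-D/6-311+G(d,p)//B3LYP-D3(BJ)/def2-SVP the barrier, counted from the separated molecules, rises by 6.2 kcal/mol; both barriers are in electronic energy in the gas phase.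

Where does the step lead? The path closes with a -36.7 kcal/mol reaction energy between the minima at the two ends of the path, in electronic energy at ωB97M-V/def2-TZVP//B3LYP-D3(BJ)/def2-SVP in the gas phase. It also shows a -30.1 kcal/mol reaction energy between the minima at the two ends of the path, in electronic energy at B3LYP-D3(BJ)/def2-SVP in the gas phase.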